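`CC(=O)N[c:8]1nc[cH:5][n:2][n:1]1.Fc1ccc([C:7]#[CH:3])cc1`

Let us begin with the ring on the left of the board. C8 carries the acetylamino group, and both of its ring neighbours are nitrogens, one of them N1. C5 carries only a hydrogen, and N2 is its neighbour in the ring. On the alkyne, C7 carries the fluorophenyl group and C3, the other end, carries a hydrogen. We write the whole reaction out: `CC(=O)N[c:8]1nc[cH:5][n:2][n:1]1.Fc1ccc([C:7]#[CH:3])cc1>>CC(=O)N[c:8]1nc[cH:5][cH:3][c:7]1-c1ccc(F)cc1.[N:2]#[N:1]`. Reading across the arrow, C8-C7 and C5-C3 form, and C8-N1 and N2-C5 break. N1 and N2 leave as dinitrogen, and the new ring, six-membered with one nitrogen, carries the fluorophenyl group on C7 next to the acetylamino group on C8.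

As drawn, from left to right, this step is a Diels-Alder reaction of a triazine or pyridazine with an alkyne in which dinitrogen leaves in the same kinetic step. From the saddle point the path followed at this level leads down to the aromatic ring and dinitrogen and passes the bicyclic adduct's geometry without stopping at a minimum.

Our structures, the saddle point and the minima on both sides, come from optimisation at B3LYP-D3(BJ)/def2-SVP, and every other level we discuss is a single point on them. Two questions stand open. How high is this saddle point, and how far does that number differ from level to level?

The setting, unless another is named: electronic energy, B3LYP-D3(BJ)/def2-SVP, the gas phase, with a barrier measured from the separated molecules. For the saddle point, the calculation gives a 15.6 kcal/mol barrier above the separated molecules, in electronic energy at B3LYP-D3(BJ)/def2-SVP in the gas phase. For the step as a whole we have a reaction energy of -94.5 kcal/mol between the separate, relaxed molecules of the two sides, in electronic energy at B3LYP-D3(BJ)/def2-SVP in the gas phase.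

Now we keep the basis set and take the dispersion term away. What becomes of the saddle point? We find a 29.8 kcal/mol barrier above the separated molecules, in electronic energy at B3LYP/def2-SVP//B3LYP-D3(BJ)/def2-SVP in the gas phase. The two sides of the arrow stand at a reaction energy of -89.4 kcal/mol between the separate, relaxed molecules of the two sides, in electronic energy at B3LYP/def2-SVP//B3LYP-D3(BJ)/def2-SVP in the gas phase. At B3LYP-D3(BJ)/def2-SVP, in electronic energy, the D3(BJ) dispersion term lowers the barrier, counted from the separated molecules, by 14.2 kcal/mol.

Next we put the dispersion term back and change the basis set alone. What do we have for the saddle point now? On those same geometries we write a 20.0 kcal/mol barrier above the separated molecules, in electronic energy at B3LYP-D3(BJ)/def2-TZVP//B3LYP-D3(BJ)/def2-SVP in the gas phase. Across the arrow stands a reaction energy of -93.8 kcal/mol between the separate, relaxed molecules of the two sides, in electronic energy at B3LYP-D3(BJ)/def2-TZVP//B3LYP-D3(BJ)/def2-SVP in the gas phase. Going from B3LYP-D3(BJ)/def2-SVP to B3LYP-D3(BJ)/def2-TZVP//B3LYP-D3(BJ)/def2-SVP, in electronic energy in the gas phase, raises the barrier, counted from the separated molecules, by 4.4 kcal/mol.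

Our last level changes both the functional and the basis set at once. On the same structures, the saddle point comes out with a 19.8 kcal/mol barrier above the separated molecules, in electronic energy at M06-2X/6-31G(d)//B3LYP-D3(BJ)/def2-SVP in the gas phase. For the two sides we write a reaction energy of -96.9 kcal/mol between the separate, relaxed molecules of the two sides, in electronic energy at M06-2X/6-31G(d)//B3LYP-D3(BJ)/def2-SVP in the gas phase. Going from B3LYP-D3(BJ)/def2-SVP to M06-2X/6-31G(d)//B3LYP-D3(BJ)/def2-SVP, in electronic energy in the gas phase, raises the barrier, counted from the separated molecules, by 4.2 kcal/mol.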